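How high is the barrier for moving this hydrogen from one carbon to another, and how far does that number depend on the level of theory?

Start with the two bonds in `C=C/[CH:3]=[C:9](C(OC)OC)\[CH:6]=[CH:1]/[CH3:8]>>C=C[CH2:3]/[C:9](C(OC)OC)=[CH:6]\[CH:1]=[CH2:8]`: H8-C3 has to form and H8-C8 has to break. C8 is the methyl carbon at one end of the chain, and C3 is the carbon that carries the vinyl group. Between them lie C9, which bears the dimethoxymethyl group, then C6 and C1. As drawn, C9-C3 and C1-C6 each drop to a single bond, while C6-C9 and C8-C1 each rise to a double bond.

As drawn, from left to right, this step is a [1,5]-sigmatropic hydrogen shift.

The saddle point and the minima on both sides were optimised at B3LYP-D3(BJ)/def2-SVP. Every other level here is a single point on those structures. That leaves three questions. How high is the barrier at the level of the geometry? What do the other levels give for the same structures? How far does each of them stand from the geometry's own level?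

Here the level is B3LYP-D3(BJ)/def2-SVP in the gas phase, energies are told in electronic energy and a barrier is measured from the reactant at its lowest located minimum, save where something else is named. Passing the hydrogen from C8 to C3 costs a barrier of 37.8 kcal/mol at B3LYP-D3(BJ)/def2-SVP in the gas phase, in electronic energy, above the reactant at its lowest located minimum.

Now the single points, one level at a time. The first of them yields a barrier of 40.5 kcal/mol at M06-2X/6-31G(d)//B3LYP-D3(BJ)/def2-SVP in the gas phase, in electronic energy, above the reactant at its lowest located minimum. Next comes a barrier of 35.8 kcal/mol at PBE0-D3(BJ)/def2-SVP//B3LYP-D3(BJ)/def2-SVP in the gas phase, in electronic energy, above the reactant at its lowest located minimum. Changing the basis set on that method brings a barrier of 37.6 kcal/mol at PBE0-D3(BJ)/def2-TZVP//B3LYP-D3(BJ)/def2-SVP in the gas phase, in electronic energy, above the reactant at its lowest located minimum. The remaining method starts with a barrier of 39.4 kcal/mol at ωB97X-D/def2-SVP//B3LYP-D3(BJ)/def2-SVP in the gas phase, in electronic energy, above the reactant at its lowest located minimum. Its second basis set brings a barrier of 41.0 kcal/mol at ωB97X-D/6-311+G(d,p)//B3LYP-D3(BJ)/def2-SVP in the gas phase, in electronic energy, above the reactant at its lowest located minimum.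

What about the two ends of the path? The geometry's own level gives a 3.6 kcal/mol reaction energy at B3LYP-D3(BJ)/def2-SVP in the gas phase, in electronic energy, between the reactant and the product, each at its lowest located minimum. The single points begin with a 3.6 kcal/mol reaction energy at M06-2X/6-31G(d)//B3LYP-D3(BJ)/def2-SVP in the gas phase, in electronic energy, between the reactant and the product, each at its lowest located minimum. Then comes a 3.8 kcal/mol reaction energy at PBE0-D3(BJ)/def2-SVP//B3LYP-D3(BJ)/def2-SVP in the gas phase, in electronic energy, between the reactant and the product, each at its lowest located minimum, followed by a 4.0 kcal/mol reaction energy at PBE0-D3(BJ)/def2-TZVP//B3LYP-D3(BJ)/def2-SVP in the gas phase, in electronic energy, between the reactant and the product, each at its lowest located minimum. The last two entries are a 3.1 kcal/mol reaction energy at ωB97X-D/def2-SVP//B3LYP-D3(BJ)/def2-SVP in the gas phase, in electronic energy, between the reactant and the product, each at its lowest located minimum and a 3.0 kcal/mol reaction energy at ωB97X-D/6-311+G(d,p)//B3LYP-D3(BJ)/def2-SVP in the gas phase, in electronic energy, between the reactant and the product, each at its lowest located minimum.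

Back to the barrier, now with each single point set against the level of the geometry, in the same order as before. For the first of them, with B3LYP-D3(BJ)/def2-SVP as the reference, M06-2X/6-31G(d)//B3LYP-D3(BJ)/def2-SVP gives a barrier, counted from the reactant at its lowest located minimum, that is 2.7 kcal/mol higher, in electronic energy in the gas phase. Turning to the smaller basis set of the next method, with B3LYP-D3(BJ)/def2-SVP as the reference, PBE0-D3(BJ)/def2-SVP//B3LYP-D3(BJ)/def2-SVP gives a barrier, counted from the reactant at its lowest located minimum, that is 2.0 kcal/mol lower, in electronic energy in the gas phase. With its second basis set, with B3LYP-D3(BJ)/def2-SVP as the reference, PBE0-D3(BJ)/def2-TZVP//B3LYP-D3(BJ)/def2-SVP moves the barrier, counted from the reactant at its lowest located minimum, by no more than 0.2 kcal/mol, in electronic energy in the gas phase: the two values count as about the same. For the remaining method, with B3LYP-D3(BJ)/def2-SVP as the reference, ωB97X-D/def2-SVP//B3LYP-D3(BJ)/def2-SVP gives a barrier, counted from the reactant at its lowest located minimum, that is 1.6 kcal/mol higher, in electronic energy in the gas phase. And with its second basis set, with B3LYP-D3(BJ)/def2-SVP as the reference, ωB97X-D/6-311+G(d,p)//B3LYP-D3(BJ)/def2-SVP gives a barrier, counted from the reactant at its lowest located minimum, that is 3.2 kcal/mol higher, in electronic energy in the gas phase.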